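`CC[C:8](C)=[N+:4]=[N-:3].C[C:7]#[C:2]c1ccoc1`

Two bonds have to be made, C8-C2 and N3-C7, and the reaction reads `CC[C:8](C)=[N+:4]=[N-:3].C[C:7]#[C:2]c1ccoc1>>CC[C@@:8]1(C)[N:4]=[N:3][C:7](C)=[C:2]1c1ccoc1`. C8 is the diazo carbon with its methyl and ethyl groups, and N3 is the terminal nitrogen. C7 carries a methyl group and C2 carries the furan ring. No bond breaks outright. C8-N4 drops to a single bond and C2-C7 drops to a double bond. The drawn product has a five-membered ring of C8, N4, N3, C7 and C2.

The step drawn here, read from left to right, is a 1,3-dipolar cycloaddition of a diazo compound to an alkyne.

The saddle point and the minima on both sides were optimised at B3LYP-D3(BJ)/def2-SVP, and every other level here is a single point on those structures. Three questions stay open. How high is the barrier? Where do the products lie? How far do those numbers differ from level to level?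

Unless something else is named, an energy here is an electronic energy at B3LYP-D3(BJ)/def2-SVP in the gas phase and a barrier is counted from the separated molecules. I start at the geometry's own level with a 9.6 kcal/mol barrier at B3LYP-D3(BJ)/def2-SVP in the gas phase, in electronic energy, above the separated molecules. For the whole step I write down a -57.4 kcal/mol reaction energy at B3LYP-D3(BJ)/def2-SVP in the gas phase, in electronic energy, between the separate, relaxed molecules of the two sides.

Now I swap the basis set alone. That gives an 8.0 kcal/mol barrier at B3LYP-D3(BJ)/6-31G(d)//B3LYP-D3(BJ)/def2-SVP in the gas phase, in electronic energy, above the separated molecules. The whole step stands at a -61.0 kcal/mol reaction energy at B3LYP-D3(BJ)/6-31G(d)//B3LYP-D3(BJ)/def2-SVP in the gas phase, in electronic energy, between the separate, relaxed molecules of the two sides. Going from B3LYP-D3(BJ)/def2-SVP to B3LYP-D3(BJ)/6-31G(d)//B3LYP-D3(BJ)/def2-SVP, in electronic energy in the gas phase, lowers the barrier, counted from the separated molecules, by 1.6 kcal/mol.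

Next I return to the basis set of the geometry's own level and swap the functional. Here I have a 9.1 kcal/mol barrier at PBE0-D3(BJ)/def2-SVP//B3LYP-D3(BJ)/def2-SVP in the gas phase, in electronic energy, above the separated molecules. The step as a whole lands at a -65.3 kcal/mol reaction energy at PBE0-D3(BJ)/def2-SVP//B3LYP-D3(BJ)/def2-SVP in the gas phase, in electronic energy, between the separate, relaxed molecules of the two sides. Going from B3LYP-D3(BJ)/def2-SVP to PBE0-D3(BJ)/def2-SVP//B3LYP-D3(BJ)/def2-SVP, in electronic energy in the gas phase, moves the barrier, counted from the separated molecules, by 0.5 kcal/mol: the two values count as about the same.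

I keep that basis set and take one further functional. I note a 12.2 kcal/mol barrier at ωB97X-D/def2-SVP//B3LYP-D3(BJ)/def2-SVP in the gas phase, in electronic energy, above the separated molecules. Beside it I write a -63.4 kcal/mol reaction energy at ωB97X-D/def2-SVP//B3LYP-D3(BJ)/def2-SVP in the gas phase, in electronic energy, between the separate, relaxed molecules of the two sides. Going from B3LYP-D3(BJ)/def2-SVP to ωB97X-D/def2-SVP//B3LYP-D3(BJ)/def2-SVP, in electronic energy in the gas phase, raises the barrier, counted from the separated molecules, by 2.6 kcal/mol.

Now I change functional and basis set at once. This time I get an 11.6 kcal/mol barrier at M06-2X/6-31G(d)//B3LYP-D3(BJ)/def2-SVP in the gas phase, in electronic energy, above the separated molecules. The full step stands at a -62.6 kcal/mol reaction energy at M06-2X/6-31G(d)//B3LYP-D3(BJ)/def2-SVP in the gas phase, in electronic energy, between the separate, relaxed molecules of the two sides. Going from B3LYP-D3(BJ)/def2-SVP to M06-2X/6-31G(d)//B3LYP-D3(BJ)/def2-SVP, in electronic energy in the gas phase, raises the barrier, counted from the separated molecules, by 2.0 kcal/mol.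

One level remains, and it has a basis set of its own. The calculation gives a 12.4 kcal/mol barrier at ωB97M-V/def2-TZVP//B3LYP-D3(BJ)/def2-SVP in the gas phase, in electronic energy, above the separated molecules. For the whole step I record a -61.0 kcal/mol reaction energy at ωB97M-V/def2-TZVP//B3LYP-D3(BJ)/def2-SVP in the gas phase, in electronic energy, between the separate, relaxed molecules of the two sides. Going from B3LYP-D3(BJ)/def2-SVP to ωB97M-V/def2-TZVP//B3LYP-D3(BJ)/def2-SVP, in electronic energy in the gas phase, raises the barrier, counted from the separated molecules, by 2.8 kcal/mol.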